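`O=[C:1]1CC=N[CH:6]1[C-:5]=[NH2+:3]`

The reacting atoms sit between a ketone and a ring imine: C1 is the ketone carbon, C6 carries the ring nitrogen, and C5, a carbon outside the ring and bonded to C6, carries N3, in the step `O=[C:1]1CC=N[CH:6]1[C-:5]=[NH2+:3]>>O=[C:1]1CC=N[CH:6]=[C:5]1[NH2:3]`. A class here gathers steps in which the same bonds change; in this step a carbon-carbon bond forms, a carbon-carbon bond breaks, a carbon-carbon single bond becomes a double bond and a carbon-nitrogen double bond becomes a single bond; its fellow members are steps that start from one molecule, from a public data set, recomputed here. Of a structure only the changing bonds, and which of them have an atom in common, decide on membership; 9 non-hydrogen atoms is the largest member's size.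

The reactant is a five-membered ring made up of C1, C6, the imine nitrogen, the imine carbon and a methylene carbon. C1 bears the ketone oxygen and is bonded to C6 on one side and to the methylene carbon on the other. C6 bears one hydrogen and is singly bonded to the imine nitrogen, whose double bond runs to the imine carbon. C5 is attached to C6 by a single bond, has no hydrogen and carries a formal negative charge. N3, doubly bonded to C5, has two hydrogens and a formal positive charge, and the molecule as a whole is neutral.

In the step, C1-C6 breaks and C1-C5 forms. C5-N3 drops to a single bond, and C5-C6 rises to a double bond. At the saddle point C1, C5 and C6 form a three-membered ring, with N3 outside it. New in the product is a six-membered ring that holds C5 between C1 and C6, with N3 now a neutral amino group on C5.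

Both barriers count from the minimum at the reactant end of the path, at B3LYP-D3(BJ)/def2-SVP, with geometries and harmonic frequencies of that level, as an ideal gas at 298.15 K and 1 atm; in this class one molecule passes through the saddle point. Three terms lead from the electronic barrier to the free energy of activation: zero-point energy, thermal enthalpy, and minus the temperature times the entropy, each as a change. This step has an electronic barrier of 15.0 kcal/mol; in free energy it stands at 14.7 kcal/mol: a correction of -0.3 kcal/mol. Among 114 steps of this class the correction runs from -2.2 kcal/mol to -0.5 kcal/mol in four cases of five, with -1.3 kcal/mol as its median; the step told here lies over that range. A margin of 0.9 kcal/mol around the electronic barrier less 1.3 kcal/mol took in at least four in five of these steps: keep it for a further step. The rule's answer for this step is 13.7 kcal/mol, the calculated barrier 14.7 kcal/mol; they part by 1.0 kcal/mol: outside the margin.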